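Which bonds change in the step `CC(C)([N+](=O)[O-])[C:6]#[CH:7].C[BH:4]C>>CC(C)([N+](=O)[O-])[C:6](=[CH2:7])[B:4](C)C`, what does its transition state look like, and what energy does the step take?

C6-B4 and C7-H4 have to form, and B4-H4 has to break. The step drawn here, read from left to right, is a hydroboration of an alkyne by a free monomeric borane, boron and hydrogen adding to one side over four centres. Partner A is `[CH:7]#[C:6]C(C)(C)[N+](=O)[O-]`, which bears C6 and C7, and partner B is `C[BH:4]C`, which bears H4 and B4. In partner A, C6 is bonded to a carbon that bears two methyl groups and the nitro group, while C7 carries one hydrogen of its own. In partner B, the boron atom B4 carries two methyl groups besides H4. The drawn structures also show C6-C7 as a triple bond in partner A and as a double bond in the product, where B4 sits on C6 and the former H4 sits on C7. Three things are open from the drawing. How far apart do the reacting atoms stand at the saddle point? Which of the new bonds has come further there? Which partner hands electrons to the other?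

The optimised structure has 2.00 Å for C6-B4 and 2.03 Å for C7-H4 and 1.23 Å for B4-H4 at the transition state. For comparison, the finished bonds of the product are C6-B4 at 1.58 Å at the product end of the path and C7-H4 at 1.09 Å, and the bond to be broken starts as B4-H4 at 1.21 Å at the reactant end of the path.

To follow the bonds by their electrons, the bond orders are of Wiberg's kind, in the IAO basis and the charges are IAO charges, at B3LYP-D3(BJ)/def2-SVP. How far has each bond travelled? In the calculation, C6-B4 stands at 36% of its change in bond order at the transition state, C7-H4 stands at 6% of its change in bond order, and B4-H4 stands at 12% of its change in bond order. At the transition state, C7-H4 is less advanced than C6-B4, and at the transition state, B4-H4 is less advanced than C6-B4. Where does this place the saddle point between reactant and product? The three forming and breaking bonds have made 18% of their change in bond order on average at the transition state, and the transition state is early. The step comes with a synchronicity of 0.51 at the transition state, and the path has a single stage.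

Now the electrons. Computed charges answer the third question: partner A has given up 0.22 e of charge at the transition state, and partner B has taken up 0.22 e of charge at the transition state. At the boron atom, the path runs from B4 with a charge of 0.21 e at the reactant end of the path to B4 with a charge of 0.05 e at the transition state. At the terminal carbon, it runs from C7 with a charge of -0.19 e at the reactant end of the path to C7 with a charge of -0.07 e at the transition state. And how do the frontier orbitals of the two partners pair up? The gap from the HOMO of partner A to the LUMO of partner B at B3LYP-D3(BJ)/def2-SVP, 7.1 eV, is larger than the gap from the HOMO of partner B to the LUMO of partner A at B3LYP-D3(BJ)/def2-SVP, 6.5 eV.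

That leaves the energy: how high is the barrier, and where does the step end? The setting, unless another is named: free energy (low modes after Grimme, 1 M), ωB97M-V/def2-TZVP//B3LYP-D3(BJ)/def2-SVP, the gas phase, with a barrier measured from the complex of the two partners. The climb comes out as a 10.0 kcal/mol barrier above the complex of the two partners, in free energy (low modes after Grimme, 1 M) at ωB97M-V/def2-TZVP//B3LYP-D3(BJ)/def2-SVP in the gas phase. The step closes with a reaction energy that comes to -41.1 kcal/mol between the minima at the two ends of the path, in free energy (low modes after Grimme, 1 M) at ωB97M-V/def2-TZVP//B3LYP-D3(BJ)/def2-SVP in the gas phase.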